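Reactant end of the path, nothing changed yet, so start from what is drawn. The whole step: `COC(OC)[CH2:5][OH:9].COC[CH:4]=[O:2]>>COC(OC)[CH:5]=[O:9].COC[CH2:4][OH:2]`. The two molecules on the left are `COC(CO)OC` and `COCC=O`, and the two on the right are `COC(C=O)OC` and `COCCO`.

The step drawn here, read from left to right, is an uncatalysed transfer of two hydrogens from an alcohol to a carbonyl group.

Read the alcohol first. C5 carries O9, O9 carries H9, and C5 also carries H5 and one further hydrogen. C5 is bonded to the carbon that holds the two methoxy groups. In the other molecule C4 carries the double bond to O2 and one hydrogen, and its third neighbour is a methylene carbon with a methoxy group on it. The drawing changes none of the bonds in the three methoxy groups.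

Two bonds form, H5-C4 and H9-O2. Two bonds break, H5-C5 and O9-H9. C5-O9 rises to a double bond and C4-O2 drops to a single bond. So C5 becomes a carbonyl carbon and C4 becomes an alcohol carbon. H5 goes from carbon to carbon and H9 goes from oxygen to oxygen. The right side again holds one alcohol and one carbonyl compound, with the two skeletons trading roles.

Conventions, for later me. Unless something else is named, an energy here is an electronic energy at B3LYP-D3(BJ)/def2-SVP in the gas phase and a barrier is counted from the complex of the two partners. The bond orders are of Wiberg's kind, in the IAO basis and the charges are IAO charges.

The atoms to watch are H5 and H9. At 3% of the stretch of the path in which the bonds change, the electronic energy at B3LYP-D3(BJ)/def2-SVP in the gas phase is 16.0 kcal/mol above the complex of the two partners, with H5-C4 at 1.84 Å (bond order 0.06), H9-O2 at 1.67 Å (0.10), H5-C5 at 1.10 Å (0.87), O9-H9 at 0.98 Å (0.78).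

Where does the transition state lie for H5 and H9? The transition state is reached at 48% of the stretch of the path in which the bonds change.

With H5 and H9 in mind, how high is the transition state? The calculation gives a barrier of 34.0 kcal/mol above the complex of the two partners, in electronic energy at B3LYP-D3(BJ)/def2-SVP in the gas phase. Next to that stands a barrier of 38.5 kcal/mol above the complex of the two partners, in electronic energy at ωB97M-V/def2-TZVP//B3LYP-D3(BJ)/def2-SVP in the gas phase.

How far have H5-C4, H9-O2, H5-C5 and O9-H9 changed at the transition state? At the transition state the four forming and breaking bonds stand, on average, at 50% of their change in bond order; under 40% counts as early and over 60% as late, so it is central; the per cent of the stretch measures something else, the place on the way. Along the path the bonds change in one stage.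

On the other side of the transition state, the atoms to look at are again C4 and C5. At 96% of the stretch of the path in which the bonds change, the electronic energy at B3LYP-D3(BJ)/def2-SVP in the gas phase is 16.4 kcal/mol above the complex of the two partners, with H5-C4 at 1.11 Å (bond order 0.87), H9-O2 at 0.98 Å (0.78), H5-C5 at 1.91 Å (0.05), O9-H9 at 1.69 Å (0.09).

From the point at 96% of that stretch the energy has 8.6 kcal/mol yet to fall to the minimum at the product end of the path. The calculation finds a reaction energy of 7.8 kcal/mol between the minima at the two ends of the path, in electronic energy at B3LYP-D3(BJ)/def2-SVP in the gas phase.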